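Which bonds have to be made and broken in `C/[N+:5]([O-:3])=[CH:1]/C1CC1.COC[N:4]=[CH2:2]>>COC[N:4]1[O:3][N:5](C)[C@@H:1](C2CC2)[CH2:2]1`? C1-C2 forms and O3-N4 forms. Nothing in the drawing falls apart outright, but C1-N5 drops to a single bond and C2-N4 drops to a single bond. What do you see at each reacting end? On the left, N5 carries the positive formal charge and a methyl group, O3 carries the negative formal charge, and C1 bears the cyclopropyl group. In the other molecule, N4 bears the methoxymethyl group and C2 is a methylene end. Now count round the product: N4, O3, N5, C1, C2, and you are back at N4. That is a five-membered ring, and the formal charges are gone.

The step drawn here, read from left to right, is a 1,3-dipolar cycloaddition of a nitrone to an imine. This way round is one of two ways in which these two partners could add; calculation alone does not settle which way such partners take in an experiment.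

What can you ask of this one path? Its transition state is exo, and that saddle point and the minima on both sides were optimised at B3LYP-D3(BJ)/def2-SVP. Every other level you meet today is a single point on those geometries. Three questions stay open. How high is the barrier? What is the reaction energy? And how far do these two numbers differ from level to level?

One word on how we count, ahead of any number: the level is B3LYP-D3(BJ)/def2-SVP in the gas phase, the energies are given in electronic energy and a barrier is counted from the separated molecules, unless something else is named.

Start with the level of the geometry itself. The calculation gives a barrier that comes to 15.3 kcal/mol in electronic energy above the separated molecules at B3LYP-D3(BJ)/def2-SVP in the gas phase. And the two sides of the step? For those you have a reaction energy that comes to 1.9 kcal/mol in electronic energy between the separate, relaxed molecules of the two sides at B3LYP-D3(BJ)/def2-SVP in the gas phase.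

Now hold the structures as they are and go on, level by level. What stands at the next one? This saddle point carries a barrier that comes to 23.5 kcal/mol in electronic energy above the separated molecules at B3LYP/6-31G(d)//B3LYP-D3(BJ)/def2-SVP in the gas phase, and the two sides of the step show a reaction energy that comes to 8.2 kcal/mol in electronic energy between the separate, relaxed molecules of the two sides at B3LYP/6-31G(d)//B3LYP-D3(BJ)/def2-SVP in the gas phase. Set against B3LYP-D3(BJ)/def2-SVP, B3LYP/6-31G(d)//B3LYP-D3(BJ)/def2-SVP raises the barrier, counted from the separated molecules, by 8.2 kcal/mol; both barriers are in electronic energy in the gas phase.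

The next single point yields a barrier that comes to 13.5 kcal/mol in electronic energy above the separated molecules at PBE0-D3(BJ)/def2-SVP//B3LYP-D3(BJ)/def2-SVP in the gas phase. For the two sides it yields a reaction energy that comes to -4.2 kcal/mol in electronic energy between the separate, relaxed molecules of the two sides at PBE0-D3(BJ)/def2-SVP//B3LYP-D3(BJ)/def2-SVP in the gas phase. Set against B3LYP-D3(BJ)/def2-SVP, PBE0-D3(BJ)/def2-SVP//B3LYP-D3(BJ)/def2-SVP lowers the barrier, counted from the separated molecules, by 1.8 kcal/mol; both barriers are in electronic energy in the gas phase.

Three levels are left. The third single point brings a barrier that comes to 24.4 kcal/mol in electronic energy above the separated molecules at M06-2X/def2-TZVP//B3LYP-D3(BJ)/def2-SVP in the gas phase, with a reaction energy that comes to 2.2 kcal/mol in electronic energy between the separate, relaxed molecules of the two sides at M06-2X/def2-TZVP//B3LYP-D3(BJ)/def2-SVP in the gas phase beside it. Set against B3LYP-D3(BJ)/def2-SVP, M06-2X/def2-TZVP//B3LYP-D3(BJ)/def2-SVP raises the barrier, counted from the separated molecules, by 9.1 kcal/mol; both barriers are in electronic energy in the gas phase.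

That leaves the two levels whose names begin with the same Greek letter. The one of them offers a barrier that comes to 20.9 kcal/mol in electronic energy above the separated molecules at ωB97X-D/6-311+G(d,p)//B3LYP-D3(BJ)/def2-SVP in the gas phase, and a reaction energy that comes to 2.0 kcal/mol in electronic energy between the separate, relaxed molecules of the two sides at ωB97X-D/6-311+G(d,p)//B3LYP-D3(BJ)/def2-SVP in the gas phase goes with it. Set against B3LYP-D3(BJ)/def2-SVP, ωB97X-D/6-311+G(d,p)//B3LYP-D3(BJ)/def2-SVP raises the barrier, counted from the separated molecules, by 5.6 kcal/mol; both barriers are in electronic energy in the gas phase. The remaining single point brings a barrier that comes to 21.9 kcal/mol in electronic energy above the separated molecules at ωB97M-V/def2-TZVP//B3LYP-D3(BJ)/def2-SVP in the gas phase, and beside it stands a reaction energy that comes to -0.7 kcal/mol in electronic energy between the separate, relaxed molecules of the two sides at ωB97M-V/def2-TZVP//B3LYP-D3(BJ)/def2-SVP in the gas phase. Set against B3LYP-D3(BJ)/def2-SVP, ωB97M-V/def2-TZVP//B3LYP-D3(BJ)/def2-SVP raises the barrier, counted from the separated molecules, by 6.6 kcal/mol; both barriers are in electronic energy in the gas phase.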